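`FC(F)[CH2:7][OH:8].Fc1cc(F)cc(C[CH:4]=[O:1])c1`

Start with what you can read off the drawing. C7 is a methylene carbon: it bears the hydroxyl group O8-H8, the hydrogen H7 and a difluoromethyl group. C4 is an aldehyde carbon, double-bonded to O1, and next to it stands a methylene group joined to a benzene ring with two fluorines. Here is the step as drawn: `FC(F)[CH2:7][OH:8].Fc1cc(F)cc(C[CH:4]=[O:1])c1>>FC(F)[CH:7]=[O:8].Fc1cc(F)cc(C[CH2:4][OH:1])c1`. Read the changes off it. H7 leaves C7 for C4, and H8 leaves O8 for O1, so H7-C4 and H8-O1 form while H7-C7 and O8-H8 break. C7-O8 rises to a double bond and C4-O1 drops to a single bond. As drawn, from left to right, this step is an uncatalysed transfer of two hydrogens from an alcohol to a carbonyl group.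

What would you expect from these structures alone? The forecaster reasoned that the two fluorines next to C7 would make H7 reluctant to leave as a hydride. It argued that the new aldehyde would be weakly stabilised and that the step would be endothermic. The forecaster concluded that the transition state should be late, with H7 already close to C4 and H8 largely on O1. The forecaster reasoned that the carbonyl at C4 would be no strong electrophile and that H7-C7 would change before H7-C4. It expected a single stage, since nothing would stabilise charge along the path. It expected the endothermicity to push the barrier up.

Now to the calculation. Here energies are given in electronic energy at B3LYP-D3(BJ)/def2-SVP in the gas phase and a barrier is counted from the complex of the two partners, unless something else is named. Throughout, the bond orders are of Wiberg's kind, in the IAO basis and the charges are IAO charges.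

Put your eye on the four bonds around H7 and H8: once 24% of the stretch of the path in which the bonds change lies behind, the electronic energy at B3LYP-D3(BJ)/def2-SVP in the gas phase has come to 24.1 kcal/mol above the complex of the two partners; H7-C4 measures 1.59 Å (bond order 0.16), H8-O1 measures 1.42 Å (0.20), H7-C7 measures 1.14 Å (0.76), O8-H8 measures 1.01 Å (0.67).

Where does the transition state lie? The transition state is reached at 38% of the stretch of the path in which the bonds change. The blind forecast that the transition state would be late does not hold: at the transition state the four forming and breaking bonds stand, on average, at 51% of their change in bond order; under 40% counts as early and over 60% as late, so it is central; the per cent of the stretch measures something else, the place on the way.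

How high is the saddle? The calculation gives a 39.6 kcal/mol barrier above the complex of the two partners, in electronic energy at ωB97M-V/def2-TZVP//B3LYP-D3(BJ)/def2-SVP in the gas phase. Beside it stands a 34.8 kcal/mol barrier above the complex of the two partners, in electronic energy at B3LYP-D3(BJ)/def2-SVP in the gas phase. The blind forecast of 37.0 kcal/mol for the barrier in electronic energy above the complex of the two partners at B3LYP-D3(BJ)/def2-SVP in the gas phase was 2.2 kcal/mol too high.

And the two forming bonds, H7-C4 and H8-O1: do they change in one go or one after the other? Along the path H8-O1 and H7-C4 change together. Next comes the hydrogen H7: H7-C7 is half changed at 38% of the stretch of the path in which the bonds change, and H7-C4 is half changed at 38% of that stretch. On the sequence at this atom, the blind forecast that H7-C7 would change before H7-C4 along the path stays open: the calculation does not settle it. The forecast that the path would run in one stage holds: the path has a single stage.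

Now look at H7-C7 and O8-H8 again: once 96% of the stretch of the path in which the bonds change lies behind, the electronic energy at B3LYP-D3(BJ)/def2-SVP in the gas phase has come to 19.3 kcal/mol above the complex of the two partners; H7-C4 measures 1.11 Å (bond order 0.90), H8-O1 measures 0.97 Å (0.80), H7-C7 measures 1.98 Å (0.04), O8-H8 measures 1.81 Å (0.07). The path goes on beyond the point at 96% of that stretch: the energy there is still 6.4 kcal/mol above the minimum at the product end of the path. The step has a reaction energy that comes to 12.9 kcal/mol between the minima at the two ends of the path, in electronic energy at B3LYP-D3(BJ)/def2-SVP in the gas phase.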